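Hydrogen member: `[CH:7]#[N+:8][CH2-:9].CC(C)[C:6]#[C:5]C>>CC(C)[C:6]1=[C:5](C)[CH:7]=[N:8][CH2:9]1`. Methyl member: `C[C:7]#[N+:8][CH2-:9].CC(C)[C:6]#[C:5]C>>CC(C)[C:6]1=[C:5](C)[C:7](C)=[N:8][CH2:9]1`. One class holds both reactions shown: taken from left to right as drawn, either one is a 1,3-dipolar cycloaddition of a nitrile ylide to an alkyne.

Same in both: the alkyne, with its C5-C6 triple bond, a methyl group on C5 and an isopropyl group on C6. Same too is the reacting chain of the ylide, C7, N8 and C9, with a positive formal charge on N8 and a negative one on the methylene carbon C9. So the left-hand side of each member is two separate molecules, the ylide and the alkyne. The right-hand side of each is one neutral molecule. Each of these products holds a five-membered ring. Two bonds are new on the right-hand side: C7-C5 and C9-C6. Gone are the two triple bonds: C5-C6 is a double bond in the ring, and the carbon-nitrogen triple bond of the ylide is a double bond there as well. The two formal charges are gone too. The one changed group stands on C7: a hydrogen atom in the hydrogen member, a methyl group in the methyl member. C7 is itself an atom whose bonds change. On the left-hand side the group sits at the end of the ylide opposite C9; on the right-hand side it sits on the ring carbon that carries the new bond to C5.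

Lower means further towards the negative; at 1.0 kcal/mol or less apart, two reaction energies are too close to call; what is compared throughout is the electronic reaction energy in the gas phase; the same structures, those optimised at B3LYP-D3(BJ)/def2-SVP, are used at both levels; both reaction energies are defined alike: the difference between the separate, relaxed molecules of the two sides, with the left-hand side subtracted. At B3LYP/def2-SVP, -82.2 kcal/mol is computed as the reaction energy of the hydrogen member, -82.3 kcal/mol as that of the methyl member: too close to call, the difference being 0.1 kcal/mol. The reaction energies at B3LYP-D3(BJ)/def2-SVP are -89.5 kcal/mol (the hydrogen member) and -90.8 kcal/mol (the methyl member): a difference of 1.3 kcal/mol, and the methyl member lies lower. Subtracting the hydrogen member's reaction energy from the methyl member's gives the energy of a formal exchange: the methyl member's reaction forwards, the hydrogen member's backwards. The step from B3LYP/def2-SVP to B3LYP-D3(BJ)/def2-SVP changes the reaction energy of the hydrogen member by -7.3 kcal/mol and that of the methyl member by -8.5 kcal/mol; the difference reads -0.1 kcal/mol at B3LYP/def2-SVP and -1.3 kcal/mol at B3LYP-D3(BJ)/def2-SVP and so changes by 1.2 kcal/mol. The count for this class covers 330 pairs built from 305 reactions: the median sizes are 7.0 kcal/mol for the shift of a reaction energy and 0.7 kcal/mol for the change of a difference; in eight pairs out of ten the change stays at 1.4 kcal/mol or less; ranking is possible at B3LYP/def2-SVP for 218 pairs: at B3LYP-D3(BJ)/def2-SVP the ranking comes out the same in 161, opposite in 1, too close to call in 56; this pair is one of the pairs counted for the class. For one more pair from the class, take the difference at B3LYP-D3(BJ)/def2-SVP to be its value at B3LYP/def2-SVP: within 1.4 kcal/mol of that value eight times out of ten; in 161 of the 218 ranked pairs the lower member stays the same; for a single reaction energy the median shift is 7.0 kcal/mol: at least twice a difference's 0.7 kcal/mol; whether either level is right in itself, these counts do not say. This pair's own difference changes by 1.2 kcal/mol between the two settings, within the rule's 1.4 kcal/mol; and a ranking is possible at B3LYP-D3(BJ)/def2-SVP (the methyl member lower) but not at B3LYP/def2-SVP.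

How often such an estimate holds was counted on some computed cases of the class; for further cases it may hold less often.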